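The ring of atoms in which the bonds change can be read from the labelled reaction `c1csc([C:2]#[N+:5][O-:9])c1.Br[CH:1]=[CH2:6]>>Br[C@H:1]1[O:9][N:5]=[C:2](c2cccs2)[CH2:6]1`: C2, N5 and O9 come from the molecule with the thiophene ring, C1 and C6 from the molecule with the bromine, five atoms in all. The step drawn here, read from left to right, is a 1,3-dipolar cycloaddition of a nitrile oxide to an alkene. C2 carries the thiophene ring, C1 carries the bromine and C6 is the methylene end of the alkene. Two new bonds close the ring, C2-C6 and O9-C1. C6-C1 drops to a single bond, and C2-N5 is drawn double in the product. O9 stays bonded to N5, and C1 keeps its bromine, now on a ring carbon next to O9.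

How high is the barrier between the two reactants and this product? From which point on the path is it counted, and what happens to the number when the geometries stay and the level of theory changes?

What follows is electronic energy at ωB97M-V/def2-TZVP on geometries from B3LYP-D3(BJ)/def2-SVP in the gas phase, with each barrier counted from the separated molecules, wherever nothing else is named. The calculation gives the step a 13.9 kcal/mol barrier at ωB97M-V/def2-TZVP//B3LYP-D3(BJ)/def2-SVP in the gas phase, in electronic energy, above the separated molecules. The separated molecules are one place to begin the count. The two partners also form a complex, a minimum at the reactant end of the path, and this minimum is a starting point of its own. The same saddle point carries an 18.4 kcal/mol barrier at ωB97M-V/def2-TZVP//B3LYP-D3(BJ)/def2-SVP in the gas phase, in electronic energy, above the complex of the two partners. How far apart do the two starting points lie? Counted from the complex of the two partners the barrier in electronic energy at B3LYP-D3(BJ)/def2-SVP in the gas phase is 6.3 kcal/mol higher than counted from the separated molecules. The depth of the complex is no sharp number here: in a double-zeta basis close partners borrow each other's basis functions, and that lowers both the complex and the transition state by a few kcal/mol against the separated molecules.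

The next question concerns the level of theory, with the structures left as they are. On the geometries optimised at B3LYP-D3(BJ)/def2-SVP, the saddle point's and those of the minima on both sides, the barrier in electronic energy above the separated molecules in the gas phase comes to 9.6 kcal/mol at B3LYP-D3(BJ)/def2-SVP, 9.8 kcal/mol at PBE0-D3(BJ)/def2-SVP, 13.8 kcal/mol at ωB97X-D/def2-SVP and 13.9 kcal/mol at ωB97M-V/def2-TZVP. Each of these values can be set against the one from the level of the geometries. In electronic energy in the gas phase, the change from B3LYP-D3(BJ)/def2-SVP to PBE0-D3(BJ)/def2-SVP//B3LYP-D3(BJ)/def2-SVP moves the barrier, counted from the separated molecules, by 0.2 kcal/mol: the two values count as about the same. The second comparison takes the next level in the row. In electronic energy in the gas phase, the change from B3LYP-D3(BJ)/def2-SVP to ωB97X-D/def2-SVP//B3LYP-D3(BJ)/def2-SVP raises the barrier, counted from the separated molecules, by 4.2 kcal/mol.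

Where does the step lead? The path ends at the closed ring of the product, `Br[C@@H]1CC(c2cccs2)=NO1`. The optimised minima show a -40.7 kcal/mol reaction energy at B3LYP-D3(BJ)/def2-SVP in the gas phase, in electronic energy, between the minima at the two ends of the path. The step has a -49.7 kcal/mol reaction energy at ωB97M-V/def2-TZVP//B3LYP-D3(BJ)/def2-SVP in the gas phase, in electronic energy, between the minima at the two ends of the path.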